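What did the forecaster have to go on? The drawn structures, the list of bonds that change, the method and the question. It had no number from the calculation. I start from the same place.

The reactant is `C/[C:3](N)=[C:8](/C)[NH:5][CH:1](C)[OH:4]`. O4 is a hydroxyl oxygen on C1. C1 is bonded to N5, N5 to C8, and C8 to C3. The product is `C[C@@:3](N)([OH:4])/[C:8](C)=[NH+:5]\[CH-:1]C`. There O4 sits on C3. So C1-O4 breaks and C3-O4 forms. The reacting atoms O4, C1, N5, C8 and C3 close a ring of five atoms at the saddle point. As drawn, the product carries a positive formal charge on N5 and a negative one on C1. The reactant is drawn with no formal charges.

Now the forecast. The forecaster reasoned that separating charge with no medium around it should be costly. It reasoned that the product should therefore lie above the neutral reactant. The forecaster thought the amino group and the methyl groups would give the product scant support. It expected the oxygen to bridge two carbons across the ring, so both partial bonds should be long and bent. The forecaster inferred that the saddle point would look like the product. It expected a high barrier. It expected C1-O4 to be stretched beyond C3-O4, with C3-O4 still beyond a normal single bond.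

I turn to the geometry. For reference, the optimised end points have C1-O4 at 1.43 Å at the reactant end of the path and C3-O4 at 1.43 Å at the product end of the path. At the saddle point I look at the forming bond and find C3-O4 at 1.68 Å at the transition state. On that distance, the forecast of 1.85 Å for C3-O4 came out 0.17 Å too long. The breaking bond comes next, with C1-O4 at 2.00 Å. The forecast of 2.15 Å for C1-O4 came out 0.15 Å too long, which counts as a hit.

How far have the bonds come? One convention is needed: by bond order is meant the Wiberg bond order in the IAO basis, by charge the IAO charge, at B3LYP-D3(BJ)/def2-SVP. The computed structure shows a bond order of 0.62 for C3-O4 at the transition state and a bond order of 0.33 for C1-O4. The flanking bonds carry a bond order of 1.41 for C1-N5 and a bond order of 1.12 for C8-C3. In terms of progress, on average the two forming and breaking bonds stand at 66% of their change in bond order. As for where the saddle point lies on the path, the blind forecast that the transition state would be late holds: this is a late transition state.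

Now the energies. The convention: energies are given in electronic energy at ωB97M-V/def2-TZVP//B3LYP-D3(BJ)/def2-SVP in the gas phase, unless something else is named, and a barrier is counted from the minimum at the reactant end of the path. The calculation places the product end at a reaction energy of 40.4 kcal/mol in electronic energy between the minima at the two ends of the path at ωB97M-V/def2-TZVP//B3LYP-D3(BJ)/def2-SVP in the gas phase. What does the choice of method do to the climb? I check two other values before the reference one. One functional gives a barrier in electronic energy above the minimum at the reactant end of the path at B3LYP-D3(BJ)/def2-SVP in the gas phase that comes to 72.3 kcal/mol. Another gives a barrier in electronic energy above the minimum at the reactant end of the path at M06-2X/def2-TZVP//B3LYP-D3(BJ)/def2-SVP in the gas phase that comes to 79.3 kcal/mol. The reference value is a barrier in electronic energy above the minimum at the reactant end of the path at ωB97M-V/def2-TZVP//B3LYP-D3(BJ)/def2-SVP in the gas phase that comes to 74.9 kcal/mol. Against this number, the blind forecast of 52.0 kcal/mol for the barrier in electronic energy above the minimum at the reactant end of the path at ωB97M-V/def2-TZVP//B3LYP-D3(BJ)/def2-SVP in the gas phase came out 22.9 kcal/mol too low.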